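How far apart are the two ring-closing atoms when this molecule crosses its saddle point? Let us put the step on the board: `COc1cccc([C:1]#[N+:2][N-:4]/[CH:9]=[N:3]/C)c1>>COc1cccc(-[c:1]2[n:3](C)[cH:9][n:4][n:2]2)c1`. The step drawn here, read from left to right, is a ring closure of an N-imidoyl nitrile imine to a 4H-1,2,4-triazole.

We begin with the left side, an open chain. C1 carries the benzene ring with its methoxy group in the meta position, and it is drawn with a triple bond to N2, which bears the formal plus charge. N2 is joined to N4, which bears the formal minus charge. Then comes C9, with one hydrogen and a double bond to N3, and N3 carries the methyl group.

The right side holds a five-membered ring. Its atoms are C1, N2, N4, C9 and N3. One bond forms, C1-N3, and the drawing shows none breaking. In the drawn product, C1-N2 drops to a double bond, N4-C9 rises to a double bond and C9-N3 drops to a single bond. So we have several questions for the board. How long is the new contact at the saddle point? How much have the other ring bonds changed there? Does charge shift on the closing atoms? How high is the climb, and where does the step end?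

The saddle point has a single imaginary frequency of 193i cm-1. The closing pair stands at a C1-N3 distance of 2.44 Å at the transition state, and the finished ring has a C1-N3 distance of 1.38 Å at the product end of the path.

For the electronic picture, by bond order is meant the Wiberg bond order in the IAO basis, by charge the IAO charge, at B3LYP-D3(BJ)/def2-SVP. The saddle point carries a C1-N3 bond order of 0.20 at the transition state, and C1-N3 has covered 12% of the way to its product bond order. Around the ring we read an N4-C9 bond order of 1.21, a C1-N2 bond order of 2.21 and a C9-N3 bond order of 1.72. Where on the path does this structure stand? The transition state is early, and the path has a single stage.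

What about the charges on the closing atoms? The calculation has 0.09 e on C1 at the reactant end of the path and then 0.16 e on C1 at the transition state. Its partner has -0.36 e on N3 at the reactant end of the path and then -0.34 e on N3 at the transition state.

Now the energies. The level is B3LYP-D3(BJ)/def2-TZVP//B3LYP-D3(BJ)/def2-SVP in the gas phase, the energies are given in free energy (harmonic, 1 M) and a barrier is counted from the minimum at the reactant end of the path, unless something else is named. The climb comes out as a 6.4 kcal/mol barrier above the minimum at the reactant end of the path, in free energy (harmonic, 1 M) at B3LYP-D3(BJ)/def2-TZVP//B3LYP-D3(BJ)/def2-SVP in the gas phase. The step ends with a reaction energy of -44.8 kcal/mol between the minima at the two ends of the path, in free energy (harmonic, 1 M) at B3LYP-D3(BJ)/def2-TZVP//B3LYP-D3(BJ)/def2-SVP in the gas phase. For steps of this kind the more reliable ωB97M-V/def2-TZVP puts the reaction energy about 10 kcal/mol lower than B3LYP-D3(BJ)/def2-TZVP does, which would make it about -55 kcal/mol in free energy for this step.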